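`Clc1ccc([C:5]#[CH:3])cc1.C[S:9][OH:6]`

Two bonds to make, C3-H6 and C5-S9, and one to break, O6-H6, on the way through `Clc1ccc([C:5]#[CH:3])cc1.C[S:9][OH:6]>>C[S@@:9]([C:5](c1ccc(Cl)cc1)=[CH2:3])=[O:6]`. H6 leaves O6 and ends on C3, the terminal alkyne carbon, which already carries a hydrogen of its own. S9 keeps its methyl group and O6 and picks up C5, the alkyne carbon bearing the chlorophenyl ring. C3-C5 is drawn triple on the left and double on the right, and O6-S9 goes from single to double. Two molecules on the left, one on the right.

The step drawn here, read from left to right, is a syn addition of a sulfenic acid to an alkyne over five centres, giving the vinyl sulfoxide.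

Questions for later me: how high is the saddle point of this step? What happens to "the barrier" when I quote it in another kind of energy? And where does the step end up?

Start with the plain number. What follows is electronic energy at ωB97M-V/def2-TZVP on geometries from B3LYP-D3(BJ)/def2-SVP in the gas phase, with each barrier counted from the separated molecules, wherever nothing else is named. The calculation puts the saddle point at a barrier of 12.5 kcal/mol above the separated molecules, in electronic energy at ωB97M-V/def2-TZVP//B3LYP-D3(BJ)/def2-SVP in the gas phase. That is my reference. The structure at the saddle point stays the same through everything below; what changes is the kind of energy attached to it.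

Next on the ladder is zero-point energy. Zero-point energy is the vibrational energy a molecule keeps even in its lowest vibrational state. With it included, the step has a barrier of 10.8 kcal/mol above the separated molecules, in electronic energy with zero-point energy at ωB97M-V/def2-TZVP//B3LYP-D3(BJ)/def2-SVP in the gas phase.

Enthalpy comes next, and here the step has a barrier of 10.3 kcal/mol above the separated molecules, in enthalpy at ωB97M-V/def2-TZVP//B3LYP-D3(BJ)/def2-SVP in the gas phase.

Now free energy, in its plain harmonic form, where the step shows a barrier of 22.2 kcal/mol above the separated molecules, in free energy (harmonic, 1 atm) at ωB97M-V/def2-TZVP//B3LYP-D3(BJ)/def2-SVP in the gas phase.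

The low modes are the next thing to handle. Treated after Grimme, they leave the step with a barrier of 23.2 kcal/mol above the separated molecules, in free energy (low modes after Grimme, 1 atm) at ωB97M-V/def2-TZVP//B3LYP-D3(BJ)/def2-SVP in the gas phase.

Then the standard state, the final switch on the ladder. With the Grimme treatment kept, the step has a barrier of 21.3 kcal/mol above the separated molecules, in free energy (low modes after Grimme, 1 M) at ωB97M-V/def2-TZVP//B3LYP-D3(BJ)/def2-SVP in the gas phase. The harmonic counterpart in that standard state is a barrier of 20.3 kcal/mol above the separated molecules, in free energy (harmonic, 1 M) at ωB97M-V/def2-TZVP//B3LYP-D3(BJ)/def2-SVP in the gas phase.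

That leaves the question of where the step leads.

The step ends in a -24.3 kcal/mol reaction energy between the minima at the two ends of the path, in electronic energy at ωB97M-V/def2-TZVP//B3LYP-D3(BJ)/def2-SVP in the gas phase.

The same path has a -17.4 kcal/mol reaction energy between the minima at the two ends of the path, in electronic energy at B3LYP-D3(BJ)/def2-SVP in the gas phase.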